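Problem as set: take `C=[C:4](/[CH:5]=[N:1]/N)[CH3:8]>>C=[C:4]=[CH:5][N:1](N)[CH3:8]`, where the methyl carbon C8 sits on C4 in the reactant and on N1 in the product. How high is the barrier, and what are the C8-N1 and C8-C4 distances at the transition state? The RGD1 data set gives the saddle point and the energies: electronic energies at B3LYP-D3/TZVP in the gas phase, each side as the set optimised it. Ours, on the set's geometries, are the bond orders (Wiberg, IAO basis) and the IAO charges, at B3LYP-D3(BJ)/def2-SVP. The set assigned the saddle point to this reaction with a trained classifier, and it reports no path followed from it at a DFT level.

Solution. Read the structures side by side. In the reactant `C=[C:4](/[CH:5]=[N:1]/N)[CH3:8]` the methyl group is bonded to C4, and C5 carries a double bond to N1. In the product `C=[C:4]=[CH:5][N:1](N)[CH3:8]` the methyl group is on N1. C8-N1 forms and C8-C4 breaks. C4-C5 rises to a double bond, and C5-N1 drops to a single bond. The reacting atoms C8, C4, C5 and N1 make a ring of four atoms at the transition state.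

What to anticipate without a computer? The forecaster reasoned that the methyl carbon would have to bridge two atoms with one centre between them, with entering and leaving atoms at a small angle, and it reasoned that this would be costly. It expected the bond from C4 to the methyl group to be strong and the product to lie above the reactant. The forecaster thought that the in-plane lone pair on N1 and the neighbouring amino group should help somewhat, so its barrier guess would sit inside the range it assumed for methyl shifts of this kind. On distances, the forecaster argued that the breaking bond should be strongly stretched and that the forming bond should be somewhat shorter than it.

Now the computed values. For the climb the data set has a barrier of 97.8 kcal/mol above the reactant. The blind forecast of 92.0 kcal/mol for the barrier lies 5.8 kcal/mol under the calculated value. The two sides are separated by a reaction energy that comes to 31.8 kcal/mol. The way back has a 66.0 kcal/mol reverse barrier above the product.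

The geometry of the saddle point shows 2.14 Å for C8-N1 and 2.32 Å for C8-C4 at the transition state. For the forming bond, the forecast of 2.00 Å for C8-N1 is 0.14 Å shorter than the calculated value and counts as a hit. On the breaking side: the forecast of 2.15 Å for C8-C4 is 0.17 Å shorter than the calculated value. As a note on how far each bond has changed: C8-N1 stands at 43% of its change in bond order, and C8-C4 stands at 62% of its change in bond order.

The answer: a barrier of 97.8 kcal/mol above the reactant at B3LYP-D3/TZVP; C8-N1 at 2.14 Å and C8-C4 at 2.32 Å at the transition state.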